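`[CH:5]#[N+:3][NH-:6].C1COC([C:2]#[N:9])O1`

Look at C2, the carbon of the cyano group: this is the one position that varies in today's case, and the groups tried on it are 1,3-dioxolan-2-yl, trifluoromethyl, oxazol-2-yl, 3,5-difluorophenyl and methoxymethyl. Take the 1,3-dioxolan-2-yl member and read its reaction: `[CH:5]#[N+:3][NH-:6].C1COC([C:2]#[N:9])O1>>C1COC([c:2]2[nH:6][n:3][cH:5][n:9]2)O1`.

What do all five share? The small partner `[CH:5]#[N+:3][NH-:6]` is the same every time: C5 is triply bonded to N3, N3 carries the positive charge, and N6 beside it carries the negative charge and a hydrogen. Two bonds form, C5-N9 and N6-C2. Count the reacting atoms C5, N3, N6, C2 and N9, and you have the ring of five atoms at the transition state. The C5-N3 and N9-C2 triple bonds of the drawing become ring bonds of the product, and N6 keeps its hydrogen.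

And what differs? Only the group on C2, which stands directly on one of the five reacting atoms. Sort the partners by the carbon that the group joins to C2. In `N#CC(F)(F)F` that carbon carries three fluorines, and in `N#CC1OCCO1` it carries two ring oxygens. In `N#Cc1ncco1` it is a ring carbon between the oxygen and the nitrogen of a five-membered ring. In `COCC#N` it is a methylene carrying one oxygen, and in `N#Cc1cc(F)cc(F)c1` it is a carbon of a six-membered ring that bears no fluorine of its own. Three groups bring a ring, two bring none.

Two questions are open. How high is the barrier for each group? And which other quantity changes from member to member along with it?

For the energies, barriers are counted from the separated molecules; unless something else is named they are given in electronic energy, in the gas phase, at ωB97M-V/def2-TZVP//B3LYP-D3(BJ)/def2-SVP. How high, then? In rising order of the barrier in electronic energy above the separated molecules at ωB97M-V/def2-TZVP//B3LYP-D3(BJ)/def2-SVP in the gas phase: the trifluoromethyl member, 3.6 kcal/mol; the oxazol-2-yl member, 6.7 kcal/mol, and the 1,3-dioxolan-2-yl member, 7.0 kcal/mol, and the methoxymethyl member, 7.1 kcal/mol, about the same; the 3,5-difluorophenyl member, 8.5 kcal/mol. Across the five, the calculation finds a range of 4.9 kcal/mol between the lowest and the highest value of the barrier in electronic energy above the separated molecules at ωB97M-V/def2-TZVP//B3LYP-D3(BJ)/def2-SVP in the gas phase in the series.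

Now take one distance. N6-C2 is the new bond on the carbon that carries the group. How long is it at the transition state? In rising order of the length of N6-C2 at the transition state: the trifluoromethyl member, 2.13 Å, and the oxazol-2-yl member, 2.14 Å, about the same; the 1,3-dioxolan-2-yl member, 2.20 Å; the methoxymethyl member, 2.31 Å; the 3,5-difluorophenyl member, 2.35 Å. Does the barrier go along with that distance?

Among the five members, in every pair that differs in both, the lower barrier in electronic energy above the separated molecules at ωB97M-V/def2-TZVP//B3LYP-D3(BJ)/def2-SVP in the gas phase goes with the shorter N6-C2 distance at the transition state; in one further pair the barrier differs though that distance does not.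

Turn now to the two new bonds at the transition state. The bond orders are of Wiberg's kind, in the IAO basis, at B3LYP-D3(BJ)/def2-SVP. How far has the whole event got? The transition state is early in all five members.

Go back to the reaction you read at the start: the two forming bonds have made 19% of their change in bond order on average at the transition state of the 1,3-dioxolan-2-yl member. Do the two new bonds share that progress evenly? At the transition state of the 1,3-dioxolan-2-yl member, N6-C2 and C5-N9 are about equally far along, with a synchronicity of 1.00 at the transition state of the 1,3-dioxolan-2-yl member.

What of trifluoromethyl and oxazol-2-yl? N6-C2 and C5-N9 are about equally far along at the transition state of the trifluoromethyl member, and N6-C2 and C5-N9 are about equally far along at the transition state of the oxazol-2-yl member. The calculation puts a synchronicity of 0.88 at the transition state of the trifluoromethyl member beside a synchronicity of 0.87 at the transition state of the oxazol-2-yl member.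

And the methoxymethyl member? C5-N9 has covered 22% of the way to its product bond order at the transition state of the methoxymethyl member, and N6-C2 has covered 16% of the way to its product bond order. You ask the same of the 3,5-difluorophenyl member: C5-N9 has covered 21% of the way to its product bond order at the transition state of the 3,5-difluorophenyl member, and N6-C2 has covered 15% of the way to its product bond order. For these two, the calculation has a synchronicity of 0.82 at the transition state of the methoxymethyl member and a synchronicity of 0.82 at the transition state of the 3,5-difluorophenyl member.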